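We stand at the reactant end of the path, with every bond as drawn on the left, and we write the step on the board: `O=C1CC[CH:1]=[C:5]1Br.O=[N+]([O-])c1cccc([C:7](=[O:3])[O:2][OH:9])c1>>O=C1CC[C@@H:1]2[C@@:5]1(Br)[O:9]2.O=[N+]([O-])c1cccc([C:7]([OH:3])=[O:2])c1`. On the left we have a five-membered ring ketone. C1 and C5 are joined by the ring double bond, C5 carries the bromine and is bonded to the carbonyl carbon of the ring, and C1 carries a hydrogen. Next to it we have the peracid: a benzene ring with a nitro group, and on that ring C7, which holds the carbonyl oxygen O3 and the chain O2, O9, H9.

As drawn, from left to right, this step is an epoxidation of an alkene by a peracid (the Prilezhaev reaction).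

Let us read off the bonds. O9 parts from O2, so O9-O2 breaks. O9 ends up on both ring carbons, so C1-O9 forms and C5-O9 forms. H9 moves from O9 to O3, so O9-H9 breaks and H9-O3 forms. C1-C5 drops to a single bond. On the acid side, O2-C7 rises to a double bond and C7-O3 drops to a single bond. The ketone on the right has a three-membered ring, made of two carbons and one oxygen, sharing an edge with the five-membered ring.

Two terms go on the board now. What follows is electronic energy at B3LYP-D3(BJ)/def2-SVP in the gas phase wherever nothing else is named, with each barrier counted from the complex of the two partners. And by bond order is meant the Wiberg bond order in the IAO basis.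

Where on the path does the transition state lie? The transition state is reached at 33% of the stretch of the path in which the bonds change. How far have the bond changes come there? Judged by how far the bond changes have come at the transition state, 27% on average (under 40% early, over 60% late), the transition state is early; the per cent of the stretch says where it lies on the way, which is another measure. Which of the two new bonds to O9 has come further at that point? At the transition state, C1-O9 is further along than C5-O9. How high is the climb? In the calculation it is a barrier of 20.1 kcal/mol at B3LYP-D3(BJ)/def2-SVP in the gas phase, in electronic energy, above the complex of the two partners. Beside it we set a barrier of 30.9 kcal/mol at ωB97M-V/def2-TZVP//B3LYP-D3(BJ)/def2-SVP in the gas phase, in electronic energy, above the complex of the two partners.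

Now we look at O9 and the four atoms around it, C1, C5, O2 and H9. At 52% of the stretch of the path in which the bonds change the electronic energy at B3LYP-D3(BJ)/def2-SVP in the gas phase is 14.2 kcal/mol above the complex of the two partners, with C1-O9 at 1.65 Å (bond order 0.69), C5-O9 at 2.13 Å (0.31), H9-O3 at 1.59 Å (0.18), O9-H9 at 1.03 Å (0.68), O9-O2 at 2.01 Å (0.26).

Along the path the bonds change in one stage. Do C1-O9 and C5-O9 change together, or one after the other? Along the path C1-O9 changes before C5-O9. And how do O9-O2 and H9-O3 stand to each other along the path? Along the path H9-O3 lags behind O9-O2. Do the two bonds to H9 keep pace with each other? Along the path H9-O3 and O9-H9 change together.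

We stay with H9, between O9 and O3, and with C5-O9. At 99% of the stretch of the path in which the bonds change the electronic energy at B3LYP-D3(BJ)/def2-SVP in the gas phase is 26.1 kcal/mol below the complex of the two partners, with C1-O9 at 1.40 Å (bond order 0.94), C5-O9 at 1.68 Å (0.75), H9-O3 at 1.00 Å (0.71), O9-H9 at 1.62 Å (0.15), O9-O2 at 2.39 Å (0.02). At 99% of that stretch the path is not yet at its end: the energy there lies 24.1 kcal/mol above the minimum at the product end of the path. The step has a reaction energy of -50.2 kcal/mol at B3LYP-D3(BJ)/def2-SVP in the gas phase, in electronic energy, between the minima at the two ends of the path.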